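Question: how high is the barrier of this step, and from which zero and at which level is that figure counted?

In `o1[cH:2][cH:3][cH:8][cH:6]1` the ring oxygen is bonded to both C2 and C6, and C3 and C8 lie between these two carbons. In `COC(=O)[CH:4]=[CH2:7]` the ester group sits on C4, and C7 is a bare methylene end. The reaction as drawn is `o1[cH:2][cH:3][cH:8][cH:6]1.COC(=O)[CH:4]=[CH2:7]>>COC(=O)[C@@H:4]1[C@@H:6]2O[C@@H:2]([CH:3]=[CH:8]2)[CH2:7]1`. The step drawn here, read from left to right, is a Diels-Alder reaction. The bonds C2-C7 and C6-C4 form. C3-C8 rises to a double bond, while C2-C3, C8-C6 and C7-C4 each drop to a single bond. In the product the oxygen bridges C2 and C6. The reacting atoms form a ring of six atoms at the transition state, which is exo and has the ester carbonyl group s-cis to the reacting C7-C4 double bond.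

The forecaster reasoned that furan is a poor diene because forming the new bonds costs its ring a special stabilisation. It judged the alkene only a mildly activated partner. The barrier should therefore stand above that of a simple cyclic diene. The forecaster reasoned that trading pi bonds for new single bonds should release energy. It thought that the lost ring stabilisation and the cost of the bridged cage would eat into that gain.

To put figures on this, what follows is electronic energy at ωB97M-V/def2-TZVP on geometries from B3LYP-D3(BJ)/def2-SVP in the gas phase, with each barrier counted from the separated molecules, wherever nothing else is named. The calculation gives a barrier of 19.2 kcal/mol at ωB97M-V/def2-TZVP//B3LYP-D3(BJ)/def2-SVP in the gas phase, in electronic energy, above the separated molecules. The blind forecast of 19.0 kcal/mol for the barrier in electronic energy above the separated molecules at ωB97M-V/def2-TZVP//B3LYP-D3(BJ)/def2-SVP in the gas phase lies 0.2 kcal/mol under the calculated value and counts as a hit.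

A second starting point exists at the reactant end of the path, and there the saddle point stands at a barrier of 23.7 kcal/mol at ωB97M-V/def2-TZVP//B3LYP-D3(BJ)/def2-SVP in the gas phase, in electronic energy, above the complex of the two partners. Counted from the complex of the two partners the barrier in electronic energy at B3LYP-D3(BJ)/def2-SVP in the gas phase is 6.2 kcal/mol higher than counted from the separated molecules. Keep basis-set superposition in mind: with a double-zeta basis, partners that sit close use each other's basis functions, so the complex and the saddle point both come out a few kcal/mol too low relative to the separated molecules.

Now the level of theory. One set of structures, the saddle point and the minima on both sides as optimised at B3LYP-D3(BJ)/def2-SVP, gives a barrier in electronic energy above the separated molecules in the gas phase of 15.8 kcal/mol at B3LYP-D3(BJ)/def2-SVP, 22.3 kcal/mol at B3LYP/6-31G(d), 15.5 kcal/mol at M06-2X/6-31G(d), 21.1 kcal/mol at ωB97X-D/def2-TZVP and 19.2 kcal/mol at ωB97M-V/def2-TZVP. Taking the shifts one by one, with B3LYP-D3(BJ)/def2-SVP as the reference, B3LYP/6-31G(d)//B3LYP-D3(BJ)/def2-SVP gives a barrier, counted from the separated molecules, that is 6.5 kcal/mol higher, in electronic energy in the gas phase. Next, with B3LYP-D3(BJ)/def2-SVP as the reference, ωB97X-D/def2-TZVP//B3LYP-D3(BJ)/def2-SVP gives a barrier, counted from the separated molecules, that is 5.3 kcal/mol higher, in electronic energy in the gas phase. Last, with B3LYP-D3(BJ)/def2-SVP as the reference, M06-2X/6-31G(d)//B3LYP-D3(BJ)/def2-SVP moves the barrier, counted from the separated molecules, by no more than 0.3 kcal/mol, in electronic energy in the gas phase: the two values count as about the same.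

The step leads on to the product. The path ends with a -8.9 kcal/mol reaction energy at ωB97M-V/def2-TZVP//B3LYP-D3(BJ)/def2-SVP in the gas phase, in electronic energy, between the minima at the two ends of the path. The same path shows a -2.9 kcal/mol reaction energy at B3LYP-D3(BJ)/def2-SVP in the gas phase, in electronic energy, between the minima at the two ends of the path. The step has a -13.4 kcal/mol reaction energy at ωB97M-V/def2-TZVP//B3LYP-D3(BJ)/def2-SVP in the gas phase, in electronic energy, between the separate, relaxed molecules of the two sides. The blind forecast of -11.0 kcal/mol for the reaction energy in electronic energy between the separate, relaxed molecules of the two sides at ωB97M-V/def2-TZVP//B3LYP-D3(BJ)/def2-SVP in the gas phase lies 2.4 kcal/mol over the calculated value.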